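Two bonds have to be made and one broken in `c1coc(C[C:5](Cc2ccco2)=[O+:1][O-:4])c1.[OH2:7]>>c1coc(C[C:5](Cc2ccco2)([O:1][OH:4])[OH:7])c1`: C5-O7 and O4-H7 form, and O7-H7 breaks. The step drawn here, read from left to right, is a gas-phase addition of the O-H bond of a single water or alcohol molecule across a carbonyl oxide.

Start with the carbonyl oxide `[O-:4][O+:1]=[C:5](Cc1ccco1)Cc1ccco1`. It holds a chain of three atoms: C5 is doubly bonded to O1, and O1 is singly bonded to O4. As drawn, O1 carries a positive formal charge and O4 a negative one. O4 has no other neighbour, and O1 has only C5 and O4.

C5 carries no hydrogen. Its two other substituents are identical: each is a methylene group that links C5 to a furan ring, at the ring carbon next to the ring oxygen. Each of those rings has five atoms, four carbons and one oxygen. The rings and the methylene groups appear unchanged in the product.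

The other partner is water, `[OH2:7]`, which brings O7 and two hydrogens, one of them named H7. The two named atoms of the water end up at opposite ends of the chain: O7 on C5 and the former H7 on O4. On the oxygen side of the water, O7-H7 breaks, and the second hydrogen stays on O7. At the carbon end, the new bond C5-O7 forms. At the far end of the chain, the new bond O4-H7 forms. In the same step, C5-O1 drops to a single bond.

Now read the product, `c1coc(C[C:5](Cc2ccco2)([O:1][OH:4])[OH:7])c1`. C5 has four single bonds, to O1, to O7 and to the two methylene carbons. O7 is now a hydroxy group on C5. O1 is still joined to O4, and with the former H7 on O4 these atoms make a hydroperoxy group on that same carbon. The formal charges of the carbonyl oxide are gone, and the product is drawn with none. So one carbon, flanked by two methylene groups, ends up bearing both a hydroxy group and a hydroperoxy group.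

At B3LYP-D3(BJ)/def2-SVP in the gas phase: electronic energies, counted from the complex of the two partners; a bond's progress is the share made of its change in Wiberg bond order between the path's two ends. 9.8 kcal/mol up to the saddle point, -29.3 kcal/mol from end to end of the path. The saddle point has C5-O7 at 2.02 Å (bond order 0.33), O4-H7 at 1.42 Å (bond order 0.31) and O7-H7 at 1.10 Å (bond order 0.58). On the mean the three forming and breaking bonds have come 28% of their way at the saddle point; the 79 steps of its class computed alike show a median of 27%, eight of ten between 20% and 32%: this step lies inside that span. Halved at the median of their reaction energies, -31.0 kcal/mol, these steps show a median of 23% at the saddle points of the more downhill half and of 29% in the other half: in this class the bonds have come less far at the saddle points of the more downhill steps; this step is of the less downhill half. Its class beside two others computed alike, in the order of their median reaction energies; each gives that median and the median of how far the bonds have come at the saddle points: a diimide reduction of an alkene, 231 steps: -71.4 kcal/mol, 21%; this step's class, 79 steps: -31.0 kcal/mol, 27%; a sulfoxide syn elimination, 70 steps: +1.4 kcal/mol, 50%. Eight of ten or more of the steps of this step's class keep within 7 points of its median; allow for as much on a next step of the class; less far the more downhill that next step is. At the more reliable ωB97M-V/def2-TZVP the median reaction energy for the sulfoxide syn elimination would be about +10 kcal/mol in place of +1.4 kcal/mol.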